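A forecaster working on this step gets the drawing and nothing else: the structures and the list of bonds that change, with no energy, no length and no charge in hand. The drawing is this one: `C[C:8]1=[CH:10][CH2:9][S:2](=O)(=O)[CH2:5][CH:1]=[C:4]1c1ccncc1>>C/[C:8]([CH:10]=[CH2:9])=[C:4](\c1ccncc1)[CH:1]=[CH2:5].O=[S:2]=O`. As drawn, from left to right, this step is a cheletropic loss of sulfur dioxide from a 2,7-dihydrothiepine 1,1-dioxide to a hexa-1,3,5-triene whose middle double bond is cis along the chain. In the triene that forms, the chain runs cis through the middle double bond, so the two other groups on that bond, one of them a methyl group, stand cis to each other; whether the bond is labelled E or Z depends only on the priority ranks of its groups.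

Read the left side the way you would read any substrate. The ring has seven atoms: going round from sulfur they are S2, C5, C1, C4, C8, C10 and C9. Sulfur carries two oxygens and sits between two methylene carbons, C5 and C9. The ring holds two carbon-carbon double bonds, one between C1 and C4 and one between C8 and C10. C4 bears the pyridyl group, C8 bears the methyl group, and these two carbons are joined to each other. On the right side sulfur has left with its two oxygens as `O=[S:2]=O`, and the six ring carbons stand in the open chain `[CH2:9]=[CH:10]/[C:8](C)=[C:4](\[CH:1]=[CH2:5])c1ccncc1`. C9-S2 and C5-S2 break. C9-C10, C1-C5 and C8-C4 each rise to a double bond, and C10-C8 and C4-C1 each drop to a single bond.

How hard should that be? The forecaster reasoned that sulfur dioxide would be a very stable fragment to lose. It expected the new chain to gain conjugation across all six carbons and into the aryl ring. The forecaster judged that these gains should ease the climb.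

The two ends of the ring were expected to differ. The pyridyl group on C4 should spread out electron density much better than the methyl group on C8. The forecaster reasoned that negative and radical character on a stretching C5 would run over C1 and C4 into the pyridyl ring. It reasoned that stretching C9-S2 would reach only toward C8. It expected a concerted but asynchronous step with C5-S2 clearly the longer carbon-sulfur bond at the transition state. The forecaster concluded that both bonds would be stretched yet unbroken there and that the transition state would be central.

Now to the calculation, beginning with the shape of the path: the path runs in one stage, and the transition state carries a single imaginary frequency of 244i cm-1.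

The height of the climb is the practical question. The level is ωB97X-D/def2-SVP//B3LYP-D3(BJ)/def2-SVP in the gas phase and the energies are given in electronic energy, unless something else is named; a barrier is counted from the minimum at the reactant end of the path. The calculation gives a 34.0 kcal/mol barrier in electronic energy above the minimum at the reactant end of the path at ωB97X-D/def2-SVP//B3LYP-D3(BJ)/def2-SVP in the gas phase. The blind forecast of 27.0 kcal/mol for the barrier in electronic energy above the minimum at the reactant end of the path at ωB97X-D/def2-SVP//B3LYP-D3(BJ)/def2-SVP in the gas phase came out 7.0 kcal/mol too low. The step as a whole comes with a 21.3 kcal/mol reaction energy in electronic energy between the minima at the two ends of the path at ωB97X-D/def2-SVP//B3LYP-D3(BJ)/def2-SVP in the gas phase.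

Then the two bonds to sulfur. The sulfone starts with C9-S2 measuring 1.85 Å at the reactant end of the path and C5-S2 measuring 1.85 Å. The optimised structure of the transition state has C9-S2 measuring 2.49 Å at the transition state. The forecast of 2.30 Å for C9-S2 came out 0.19 Å too short. The second breaking bond there shows C5-S2 measuring 2.32 Å. The forecast of 2.55 Å for C5-S2 came out 0.23 Å too long. C9-S2 at the transition state, 2.49 Å, is longer than C5-S2, 2.32 Å.

Next comes the bonding. Charges are IAO charges and bond orders are Wiberg bond orders in the IAO basis, at B3LYP-D3(BJ)/def2-SVP. Around sulfur, the transition state has C9-S2 with a bond order of 0.21 at the transition state and C5-S2 with a bond order of 0.29. Along the carbon chain it has C9-C10 with a bond order of 1.58, C1-C5 with a bond order of 1.50 and C8-C4 with a bond order of 1.41. The remaining two chain bonds stand at C10-C8 with a bond order of 1.30 and C4-C1 with a bond order of 1.30.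

The charges on the atoms at the breaking bonds come next. The sulfur runs from 1.90 e on S2 at the reactant end of the path to 1.46 e on S2 at the transition state. One neighbouring carbon runs from -0.44 e on C9 at the reactant end of the path to -0.30 e on C9 at the transition state. The other runs from -0.44 e on C5 at the reactant end of the path to -0.33 e on C5 at the transition state.

What remains is how far the breaking bonds have come. C9-S2 makes up 36% of the stretching of the two breaking bonds in the imaginary mode, and C5-S2 makes up 64% of the stretching of the two breaking bonds in the imaginary mode. C9-S2 has made 75% of its change in bond order at the transition state, and C5-S2 has made 59% of its change in bond order. At the transition state, C5-S2 is less advanced than C9-S2. The two breaking bonds have made 67% of their change in bond order on average at the transition state. The blind forecast that the transition state would be central does not hold: this is a late transition state.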